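I start from the drawn step, `COC(OC)[C@H:4]1[N:1]=[C:8](OC)[CH2:7]1>>COC(OC)/[CH:4]=[N:1]\[C:8](OC)=[CH2:7]`. C7-C4 breaks. C7-C8 rises to a double bond. N1-C4 rises to a double bond. C8-N1 drops to a single bond. That is my whole list of changes. The drawn ring has four atoms. N1 is bonded to C4 and C8. C7 is the methylene carbon that bridges C8 and C4. C8 bears the methoxy group. C4 bears the dimethoxymethyl group and one hydrogen. Both groups stay on their carbons in the product. The product is an open chain, with C4, N1, C8 and C7 in a row.

As drawn, from left to right, this step is a four-electron ring opening of a 1-azetine.

I have four things to pin down. How high is the saddle point on this path? How does that height read in each kind of energy? How does it read at other levels on the same geometries? Where does the step end?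

I need a convention before I write down any height. Energies are given in electronic energy at ωB97M-V/def2-TZVP//B3LYP-D3(BJ)/def2-SVP in the gas phase, unless something else is named, and a barrier is counted from the reactant at its lowest located minimum. For this ring opening, the calculation gives a barrier of 44.8 kcal/mol in electronic energy above the reactant at its lowest located minimum at ωB97M-V/def2-TZVP//B3LYP-D3(BJ)/def2-SVP in the gas phase.

That is my starting height. Now I take the kinds of energy one at a time. With the zero-point term included, I get a barrier of 42.8 kcal/mol in electronic energy with zero-point energy above the reactant at its lowest located minimum at ωB97M-V/def2-TZVP//B3LYP-D3(BJ)/def2-SVP in the gas phase. Moving on to enthalpy, I write down a barrier of 42.8 kcal/mol in enthalpy above the reactant at its lowest located minimum at ωB97M-V/def2-TZVP//B3LYP-D3(BJ)/def2-SVP in the gas phase. Free energy comes next, and I note a barrier of 42.8 kcal/mol in free energy (harmonic, 1 atm) above the reactant at its lowest located minimum at ωB97M-V/def2-TZVP//B3LYP-D3(BJ)/def2-SVP in the gas phase. With the low modes treated after Grimme, I note a barrier of 42.8 kcal/mol in free energy (low modes after Grimme, 1 atm) above the reactant at its lowest located minimum at ωB97M-V/def2-TZVP//B3LYP-D3(BJ)/def2-SVP in the gas phase.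

One choice remains. A standard state fixes the reference pressure or concentration at which each species is counted, and for a dissolved species that reference is a concentration. With the harmonic treatment, I now have a barrier of 42.8 kcal/mol in free energy (harmonic, 1 M) above the reactant at its lowest located minimum at ωB97M-V/def2-TZVP//B3LYP-D3(BJ)/def2-SVP in the gas phase. With the Grimme treatment, I have a barrier of 42.8 kcal/mol in free energy (low modes after Grimme, 1 M) above the reactant at its lowest located minimum at ωB97M-V/def2-TZVP//B3LYP-D3(BJ)/def2-SVP in the gas phase.

Now I hold the geometries fixed and change the method. The barrier in electronic energy above the reactant at its lowest located minimum in the gas phase, always with the saddle point and the minima on both sides as optimised at B3LYP-D3(BJ)/def2-SVP, comes to 41.6 kcal/mol at B3LYP-D3(BJ)/def2-SVP, 41.5 kcal/mol at B3LYP-D3(BJ)/6-31G(d), 39.9 kcal/mol at B3LYP-D3(BJ)/def2-TZVP, 46.4 kcal/mol at ωB97X-D/6-311+G(d,p) and 44.8 kcal/mol at ωB97M-V/def2-TZVP. I measure each against the level of the geometry. Going from B3LYP-D3(BJ)/def2-SVP to B3LYP-D3(BJ)/6-31G(d)//B3LYP-D3(BJ)/def2-SVP, in electronic energy in the gas phase, moves the barrier, counted from the reactant at its lowest located minimum, by 0.1 kcal/mol, which counts as about the same. Next, going from B3LYP-D3(BJ)/def2-SVP to B3LYP-D3(BJ)/def2-TZVP//B3LYP-D3(BJ)/def2-SVP, in electronic energy in the gas phase, lowers the barrier, counted from the reactant at its lowest located minimum, by 1.7 kcal/mol. Finally, going from B3LYP-D3(BJ)/def2-SVP to ωB97X-D/6-311+G(d,p)//B3LYP-D3(BJ)/def2-SVP, in electronic energy in the gas phase, raises the barrier, counted from the reactant at its lowest located minimum, by 4.8 kcal/mol.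

That leaves the end of the step. I note a reaction energy in electronic energy between the minima at the two ends of the path at B3LYP-D3(BJ)/def2-SVP in the gas phase that comes to 5.6 kcal/mol. I also note a reaction energy in electronic energy between the minima at the two ends of the path at ωB97M-V/def2-TZVP//B3LYP-D3(BJ)/def2-SVP in the gas phase that comes to 12.1 kcal/mol.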